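`Clc1ccc([C:7]#[N+:6][S-:5])cc1.c1coc([C:4]#[CH:3])n1>>Clc1ccc(-[c:7]2[n:6][s:5][cH:3][c:4]2-c2ncco2)cc1`

`Clc1ccc([C:7]#[N+:6][S-:5])cc1.CC[C:4]#[CH:3]>>CC[c:4]1[c:7](-c2ccc(Cl)cc2)[n:6][s:5][cH:3]1`

Read from left to right, both reactions drawn here are of one class: each is a 1,3-dipolar cycloaddition of a nitrile sulfide to an alkyne.

The single change between the two structures is the group on C4: the oxazol-2-yl member carries an oxazol-2-yl ring there, the ethyl member an ethyl group. The oxazole ring has five atoms, among them one oxygen and one nitrogen, and it is attached through the carbon that stands between those two. The ethyl group is attached through its methylene carbon. One reactant is the same nitrile sulfide in both members: a para-chlorophenyl ring on C7, C7 triple-bonded to N6, and N6 bonded to S5, with the formal positive charge on N6 and the formal negative charge on S5. The other reactant in each member is a terminal alkyne, with C4 triple-bonded to C3 and a hydrogen on C3. Two bonds form in both members, C7-C4 and S5-C3, and none is drawn as breaking. C7-N6 and C4-C3, triple bonds in the reactants, stand in the product as ring bonds. The changed group therefore stands directly on a reacting atom, one that receives a new bond. Each product is a five-membered ring running C7, N6, S5, C3, C4, with the chlorophenyl ring on C7 and a hydrogen on C3.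

Either member's barrier starts from the separated molecules; gaps of 1.0 kcal/mol or less are left uncalled; the level B3LYP-D3(BJ)/def2-SVP and the gas phase hold for every barrier here; each structure is optimised at B3LYP-D3(BJ)/def2-SVP, and the harmonic frequencies are computed on it at the same level; 298.15 K and 1 atm, ideal gas, are the conditions of the free energies; at the saddle point the two molecules move as one: of two molecules' translation and rotation only one molecule's is left, and the free energy counts that loss where the electronic energy does not.

The oxazol-2-yl member comes to a barrier of 4.0 kcal/mol in electronic energy, the ethyl member to one of 8.9 kcal/mol; the gap is 4.9 kcal/mol, and the lower barrier is the oxazol-2-yl member's.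

In free energy one finds a barrier of 16.5 kcal/mol for the oxazol-2-yl member and of 21.0 kcal/mol for the ethyl member; between the two lies a gap of 4.5 kcal/mol, the oxazol-2-yl member being the lower.

The oxazol-2-yl member's barrier moves by +12.5 kcal/mol from electronic energy to free energy, the ethyl member's by +12.1 kcal/mol; the gap, the ethyl member's barrier less the oxazol-2-yl member's, goes from +4.9 kcal/mol to +4.5 kcal/mol: a move of 0.4 kcal/mol.

Across 312 counted pairs of 247 reactions in this class, the sizes of the moves have these medians: 11.5 kcal/mol for a barrier, 0.4 kcal/mol for a gap; for eight of ten gaps the move is 1.0 kcal/mol or less; 99 of the pairs have a gap that is called in electronic energy: in free energy the order is kept in 73 of these, turned round in none and too close to call in 26; this pair is one of those counted.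

With a further pair of the class in view, the estimate of the gap in free energy is the gap in electronic energy, to within 1.0 kcal/mol in eight cases of ten; a single barrier is another matter: its median move, 11.5 kcal/mol, is at least twice the gap's, 0.4 kcal/mol; these numbers leave aside how near the harmonic treatment comes to the truth.

For this pair the gap's move is 0.4 kcal/mol: within the 1.0 kcal/mol of eight in ten; the oxazol-2-yl member has the lower barrier in electronic energy and in free energy alike: the order holds.

How often such an estimate holds was counted on some computed cases of the class; for further cases it may hold less often.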